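In the step `C[C:7]1(C)[C:3](=O)[O:9][C:2]1(O)O>>O[C:2](O)=[O:9].C[C:7](C)=[C:3]=O`, which bonds change, and how far and which way is its barrier corrected? The ring of atoms in which the bonds change is the one drawn in `C[C:7]1(C)[C:3](=O)[O:9][C:2]1(O)O`, four atoms in the sequence C2, C7, C3, O9. The bonds that change in this step: a carbon-carbon bond breaks, a carbon-oxygen bond breaks, a carbon-carbon single bond becomes a double bond and a carbon-oxygen single bond becomes a double bond; the members of its class, steps that start from one molecule, drawn from two public data sets and recomputed here, share this pattern. Of a structure only the changing bonds, and which of them have an atom in common, decide on membership; 9 non-hydrogen atoms is the largest member's size. The reactant is a four-membered lactone. C3 is its carbonyl carbon, double-bonded to an oxo oxygen and single-bonded to the ring oxygen O9 and to C7. C7 bears two methyl groups and is bonded to C2. C2 bears two hydroxyl groups and is bonded to O9. The ring opens at two opposite sides: C2-C7 breaks and C3-O9 breaks, and these two bonds share no atom. C7-C3 rises to a double bond, and C2-O9 rises to a double bond. One molecule gives two. The first product is carbonic acid, `[O:9]=[C:2](O)O`, where C2 now bears the doubly bonded O9 beside its two hydroxyl groups. The second is dimethylketene, `C[C:7](C)=[C:3]=O`, where C3 now bears two double bonds, one to C7 and one to the oxo oxygen. One level throughout, B3LYP-D3(BJ)/def2-SVP, gas phase, geometries and harmonic frequencies included; in this class one molecule passes through the saddle point; each barrier is taken from the minimum at the reactant end of the path. At absolute zero the vibrations still hold energy, the zero-point energy; its change up to the saddle point corrects the electronic barrier. -1.9 kcal/mol: that is the correction of this step, whose barrier is 43.1 kcal/mol in electronic energy and 41.2 kcal/mol with zero-point energy. -3.1 kcal/mol is the median correction over 90 of the class's steps, and -4.0 kcal/mol to -2.4 kcal/mol holds four in five of them; the step told here lies over that range. For a further step of the class: its electronic barrier less 3.1 kcal/mol, margin 0.9 kcal/mol: enough in at least four of five counted steps. For this step the median correction gives 40.0 kcal/mol, the computed barrier 41.2 kcal/mol: a gap of 1.2 kcal/mol, outside the margin.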